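Notes on one hydrogen move, from the drawing. The step: `O=[N+]([O-])c1cccc([CH2:7][C:2]Cl)c1>>O=[N+]([O-])c1cccc(/[CH:7]=[CH:2]/Cl)c1`. On the left, C2 has just two neighbours, C7 and the chlorine. C7 has four: C2, H7, a second hydrogen and a ring carbon of the aryl group. The nitro group stands on that ring, meta to the side chain, and touches neither reacting carbon. Chlorine therefore sits directly on the carbon that receives H7, and the ring sits on the carbon that gives it up.

As drawn, from left to right, this step is a 1,2-shift of hydrogen in a singlet carbene.

What has to change is short to write down. H7-C7 breaks and H7-C2 forms. C7-C2 is drawn single on the left and double on the right, which means it rises to a double bond. On the right, C2 has three neighbours and C7 has three.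

Open questions. Where does H7 sit between the two carbons at the saddle point? How far has each bond travelled by then? Which carbon gives up electrons as H7 crosses? Is there any stopping point on the way over? How high is the climb, and where does it end?

Reference distances come from the two ends: the reactant has an H7-C7 distance of 1.12 Å at the reactant end of the path, and the product has an H7-C2 distance of 1.09 Å at the product end of the path. Now the saddle point itself: H7-C2 at the transition state, 1.34 Å, is longer than H7-C7, 1.29 Å.

Distances alone leave the progress of each bond open, which brings in bond orders and charges: the charges are IAO charges and the bond orders are of Wiberg's kind, in the IAO basis, at B3LYP-D3(BJ)/def2-SVP. The saddle point has H7-C2 with a bond order of 0.42 at the transition state and H7-C7 with a bond order of 0.47. Next to these stands C7-C2 with a bond order of 1.41. In terms of progress, H7-C2 has covered 42% of the way to its product bond order, and H7-C7 has covered 45% of the way to its product bond order. The two forming and breaking bonds have made 43% of their change in bond order on average, with a synchronicity of 0.96 at the transition state.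

For the electrons, begin at the reactant, which has a charge of -0.26 e on C7 at the reactant end of the path, a charge of -0.15 e on C2 and a charge of 0.19 e on H7. The saddle point has a charge of -0.12 e on C7 at the transition state, a charge of -0.29 e on C2 and a charge of 0.25 e on H7.

Where does this structure lie between the two ends? The saddle point is central, and the path has a single stage.

That leaves the energies. Barriers are counted from the minimum at the reactant end of the path; unless something else is named they are given in free energy (low modes after Grimme, 1 M), in the gas phase, at ωB97M-V/def2-TZVP//B3LYP-D3(BJ)/def2-SVP. The climb comes out as a 7.6 kcal/mol barrier in free energy (low modes after Grimme, 1 M) above the minimum at the reactant end of the path at ωB97M-V/def2-TZVP//B3LYP-D3(BJ)/def2-SVP in the gas phase. The step ends with a reaction energy of -57.6 kcal/mol in free energy (low modes after Grimme, 1 M) between the minima at the two ends of the path at ωB97M-V/def2-TZVP//B3LYP-D3(BJ)/def2-SVP in the gas phase.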